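The reactant side as drawn is one molecule, a ketene acetal whose methoxy-bearing carbon carries a terminal methylene group and an oxygen bound to a stereogenic carbon; that carbon also holds an acetyl group and a vinyl group. The whole change is `CO[C:6]([O:8][C@H:1](C(C)=O)[CH:9]=[CH2:5])=[CH2:3]>>CO[C:6](=[O:8])[CH2:3][CH2:5]/[CH:9]=[CH:1]\C(C)=O`. One bond forms, C3-C5, and one breaks, O8-C1, and the product is an open chain with a methyl ester at one terminus and an enone at the other.

In e, and in the order reactant end of the path, transition state, product end, the labelled atoms bear these IAO charges, at B3LYP-D3(BJ)/def2-SVP: C3 -0.46, -0.36, -0.29; C6 0.38, 0.42, 0.52; O8 -0.36, -0.44, -0.46; C1 0.04, -0.03, -0.21; C9 -0.15, -0.17, -0.08; C5 -0.28, -0.21, -0.24. C3 is the terminal methylene carbon of the ketene acetal, joined by the drawn double bond to C6, and the largest shift toward positive charge among the labelled atoms on the way to the transition state is C3's: 0.10 e.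

Again reactant end, transition state, product end of the path: the Wiberg orders (IAO basis, at B3LYP-D3(BJ)/def2-SVP) of the bonds that change: C3-C5 0.00, 0.16, 0.98; O8-C1 0.92, 0.47, 0.00; C6-O8 1.04, 1.26, 1.78; C1-C9 1.00, 1.26, 1.86; C3-C6 1.74, 1.55, 0.97; C9-C5 1.97, 1.68, 1.03. O8-C1 links the acetal oxygen to the carbon bearing the acetyl group, whereas C3-C5 joins the two terminal methylene carbons of the drawing; of the bonds that form or break, O8-C1, which breaks, has come furthest at the transition state, 49% of its change in bond order, and C3-C5, which forms, least, 16%. A synchronicity of 1 would mean that the bonds that form or break (C3-C5 and O8-C1) have all gone through the same share of their change in bond order at the transition state; it is 0.50, and the bonds that only change their order are not counted in it. The transition state has a single imaginary frequency of 393i cm-1; of the stretching of the two forming and breaking bonds in that mode O8-C1 makes up the largest share, 77%. The reacting atoms C3, C6, O8, C1, C9 and C5 form a ring of six atoms at the transition state, in a boat shape. The Wiberg orders of an atom's own changing bonds, summed at the reactant end of the path, then at the transition state, then at the product end: C3 (C3-C5 and C3-C6): 1.74, 1.71, 1.95, with a value at the transition state that is neither its lowest nor its highest by as much as 0.10. For the passage of the allyl vinyl ether unit through this ring the calculation gives a 27.9 kcal/mol barrier in electronic energy above the reactant at its lowest located minimum at ωB97M-V/def2-TZVP//B3LYP-D3(BJ)/def2-SVP in the gas phase.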